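In `[CH:2]#[N+:3][NH-:5]` the terminal carbon C2 carries one hydrogen, the central nitrogen N3 carries the formal positive charge, and the terminal nitrogen N5 carries a hydrogen and the formal negative charge. In `CC[CH:8]=[C:6](C)C` the double bond joins C8, which bears an ethyl group and a hydrogen, to C6, which bears two methyl groups. The step as drawn is `[CH:2]#[N+:3][NH-:5].CC[CH:8]=[C:6](C)C>>CC[C@@H:8]1[CH:2]=[N:3][NH:5][C:6]1(C)C`.

The step drawn here, read from left to right, is a 1,3-dipolar cycloaddition of a nitrile imine to an alkene.

Across the arrow, C2 is bonded to C8 and N5 to C6, so the new bonds C2-C8 and N5-C6 close a five-membered ring. C8-C6 drops to a single bond, and the link between C2 and N3, drawn triple on the left, is drawn double in `CC[C@@H:8]1[CH:2]=[N:3][NH:5][C:6]1(C)C`. In that ring the ethyl group stands on C8, next to C2, and both methyl groups stand on C6, next to N5.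

At the saddle point, C2, N3, N5, C6 and C8 form a ring of five atoms. The saddle point and the minima on both sides were optimised at B3LYP-D3(BJ)/def2-SVP, and each other level named below is a single point on those geometries. How high is the barrier to this ring, and how far does that number differ from level to level?

Unless the sentence names something else, read every energy as electronic energy at B3LYP-D3(BJ)/def2-SVP in the gas phase and every barrier as measured from the separated molecules. For the two molecules drawn above, the calculation finds a barrier that comes to 6.3 kcal/mol in electronic energy above the separated molecules at B3LYP-D3(BJ)/def2-SVP in the gas phase. The next single point yields a barrier that comes to 12.4 kcal/mol in electronic energy above the separated molecules at B3LYP/6-31G(d)//B3LYP-D3(BJ)/def2-SVP in the gas phase. The remaining single point yields a barrier that comes to 11.5 kcal/mol in electronic energy above the separated molecules at ωB97X-D/def2-TZVP//B3LYP-D3(BJ)/def2-SVP in the gas phase.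

Now the two sides of the arrow as relaxed molecules. The step from the two partners to the ring has a -62.5 kcal/mol reaction energy in electronic energy between the separate, relaxed molecules of the two sides at B3LYP-D3(BJ)/def2-SVP in the gas phase. The next single point yields a -56.5 kcal/mol reaction energy in electronic energy between the separate, relaxed molecules of the two sides at B3LYP/6-31G(d)//B3LYP-D3(BJ)/def2-SVP in the gas phase. The remaining one yields a -65.9 kcal/mol reaction energy in electronic energy between the separate, relaxed molecules of the two sides at ωB97X-D/def2-TZVP//B3LYP-D3(BJ)/def2-SVP in the gas phase.

What is the size of each shift in the barrier, set against the level of the geometry? In electronic energy in the gas phase, the change from B3LYP-D3(BJ)/def2-SVP to B3LYP/6-31G(d)//B3LYP-D3(BJ)/def2-SVP raises the barrier, counted from the separated molecules, by 6.1 kcal/mol. In electronic energy in the gas phase, the change from B3LYP-D3(BJ)/def2-SVP to ωB97X-D/def2-TZVP//B3LYP-D3(BJ)/def2-SVP raises the barrier, counted from the separated molecules, by 5.2 kcal/mol.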